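When somebody quotes the barrier of a reaction, which number is it, given that one saddle point can carry several?

Start with the drawing, and take one step as the example: `CC(C)(F)[C:4]#[CH:2].C[S:6][OH:7]>>CC(C)(F)/[CH:4]=[CH:2]/[S@:6](C)=[O:7]`. On the left, C4 is the inner end of the triple bond, and its neighbour is a carbon that holds fluorine and two methyl groups. C2 is the outer end and carries one hydrogen of its own. In the second molecule, S6 carries a methyl group and O7, and O7 carries H7. On the right, C4 holds the former H7, C2 holds S6, and the sulfur keeps both its methyl group and its oxygen. Two bonds form, C4-H7 and C2-S6, and one breaks, O7-H7. The step drawn here, read from left to right, is a syn addition of a sulfenic acid to an alkyne over five centres, giving the vinyl sulfoxide.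

The saddle point between those two ends is one structure. A barrier is a difference in energy, and a difference needs a starting point and a method of calculation. That leaves two questions. From where is the climb counted? And what becomes of the number when the same structures are handed to another method?

As a reference point, here the level is ωB97M-V/def2-TZVP//B3LYP-D3(BJ)/def2-SVP in the gas phase, energies are told in electronic energy and a barrier is measured from the separated molecules, save where something else is named. For the step drawn above, the calculation finds a barrier that comes to 11.6 kcal/mol in electronic energy above the separated molecules at ωB97M-V/def2-TZVP//B3LYP-D3(BJ)/def2-SVP in the gas phase.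

The two molecules can also meet and form a complex, a minimum of its own, and the count can begin there. Counting from that complex, the step has a barrier that comes to 17.8 kcal/mol in electronic energy above the complex of the two partners at ωB97M-V/def2-TZVP//B3LYP-D3(BJ)/def2-SVP in the gas phase.

How far apart do the two starting points lie at the level that built the structures? Counted from the complex of the two partners the barrier in electronic energy at B3LYP-D3(BJ)/def2-SVP in the gas phase is 9.3 kcal/mol higher than counted from the separated molecules. The depth of the complex is no sharp number here: in a double-zeta basis close partners borrow each other's basis functions, and that lowers both the complex and the transition state by a few kcal/mol against the separated molecules.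

That was the starting point. The second question keeps every structure and changes the method alone. Keeping the structures of the saddle point and of the minima on both sides as B3LYP-D3(BJ)/def2-SVP gave them, the barrier in electronic energy above the separated molecules in the gas phase is 6.2 kcal/mol at B3LYP-D3(BJ)/def2-SVP, 12.3 kcal/mol at B3LYP/6-31G(d), 6.8 kcal/mol at B3LYP-D3(BJ)/6-31G(d) and 11.6 kcal/mol at ωB97M-V/def2-TZVP.

Two of these values can also be read as shifts from the method that built the structures. Set against B3LYP-D3(BJ)/def2-SVP, B3LYP/6-31G(d)//B3LYP-D3(BJ)/def2-SVP raises the barrier, counted from the separated molecules, by 6.1 kcal/mol; both barriers are in electronic energy in the gas phase. Next, set against B3LYP-D3(BJ)/def2-SVP, B3LYP-D3(BJ)/6-31G(d)//B3LYP-D3(BJ)/def2-SVP moves the barrier, counted from the separated molecules, by 0.6 kcal/mol: the two values count as about the same; both barriers are in electronic energy in the gas phase.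

What remains is where the step leads. The path has a reaction energy that comes to -20.4 kcal/mol in electronic energy between the minima at the two ends of the path at B3LYP-D3(BJ)/def2-SVP in the gas phase. It also has a reaction energy that comes to -28.3 kcal/mol in electronic energy between the minima at the two ends of the path at ωB97M-V/def2-TZVP//B3LYP-D3(BJ)/def2-SVP in the gas phase.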